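`O=[C:2]1[CH2:3][CH:6]=[CH:8][C@H:4](C2CCCC2)[O:5]1>>O=[C:2]=[O:5].C1CCC(/[CH:4]=[CH:8]\[CH:6]=[CH2:3])C1`

`C[Si](C)(C)C[C@H:4]1[CH:8]=[CH:6][CH2:3][C:2](=O)[O:5]1>>C[Si](C)(C)C/[CH:4]=[CH:8]\[CH:6]=[CH2:3].O=[C:2]=[O:5]`

Taken from left to right as drawn, the one reaction is a retro-hetero-Diels-Alder loss of carbon dioxide from a 3,6-dihydro-2-pyranone to a diene and so is the other.

The single change between the two structures is the group on C4: a cyclopentyl ring in the cyclopentyl member, a (trimethylsilyl)methyl group in the (trimethylsilyl)methyl member. On the left-hand side of each reaction stands one molecule, built on a six-membered ring that holds one oxygen atom. On the right-hand side stand two molecules, carbon dioxide and an open-chain diene. In both members, C3-C2 and C4-O5, single bonds on the left, are gone on the right. The ring is open: C2 and O5 belong to the carbon dioxide, and C3, C6, C8 and C4 form the four-carbon chain of the diene. The right-hand side has double bonds at C3-C6, C8-C4 and O5-C2, each a single bond on the left. C6-C8, a double bond on the left, is a single bond on the right. The changed group is bonded directly to C4, an atom whose bonds change. On the left C4 is the ring carbon bonded to O5; on the right C4 is an end of the diene, double-bonded to C8. The group stands in the diene, and no part of it stands in the carbon dioxide.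

Which member has the lower, that is the more negative, reaction energy is said only for differences above 1.0 kcal/mol; either member's reaction energy is a difference between the separate, relaxed molecules of the two sides: right-hand side less left-hand side; structures are not part of the comparison: reactants and products are the gas-phase ones in both media; the reaction energies compared are electronic ones, from the single level B3LYP-D3(BJ)/def2-SVP.

In the gas phase the reaction energy of the cyclopentyl member is 4.9 kcal/mol and that of the (trimethylsilyl)methyl member 2.8 kcal/mol: a difference of 2.1 kcal/mol, and the (trimethylsilyl)methyl member lies lower.

In a conductor-like polarizable continuum model of acetonitrile, 7.8 kcal/mol is computed as the reaction energy of the cyclopentyl member, 5.3 kcal/mol as that of the (trimethylsilyl)methyl member: the (trimethylsilyl)methyl member is lower in reaction energy by 2.5 kcal/mol.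

The difference, the (trimethylsilyl)methyl member's reaction energy less the cyclopentyl member's, is itself a reaction energy: that of a formal exchange, the (trimethylsilyl)methyl member's reaction run forwards and the cyclopentyl member's run backwards.

From the gas phase to the conductor-like model of acetonitrile, +2.9 kcal/mol is the shift of the cyclopentyl member's reaction energy and +2.5 kcal/mol that of the (trimethylsilyl)methyl member's; the difference reads -2.1 kcal/mol in the gas phase and -2.5 kcal/mol in the conductor-like model of acetonitrile and so changes by 0.4 kcal/mol.

In this class, where 300 pairs of 247 reactions are counted, this change of medium shifts a reaction energy by 3.2 kcal/mol and the difference within a pair by 0.5 kcal/mol, median sizes; in eight pairs out of ten the difference changes by at most 1.0 kcal/mol; a lower member can be named in the gas phase in 215 pairs: in the conductor-like model of acetonitrile the same member is lower in 198, the other in 1, and the call is too close in 16; this pair was itself counted.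

For a pair of the class that was not counted, take the difference in the conductor-like model of acetonitrile to be its value in the gas phase: within 1.0 kcal/mol of that value eight times out of ten; the lower member stays the lower in 198 of 215 pairs that can be ranked; one reaction energy alone shifts by 3.2 kcal/mol in the median, at least double the 0.5 kcal/mol of a difference; the counts compare one setting with the other and give no verdict on the continuum model.

The rule, applied to this pair, misses by 0.4 kcal/mol, within the 1.0 kcal/mol allowed; the ranking is the same both times: the (trimethylsilyl)methyl member lies lower in the gas phase and in the conductor-like model of acetonitrile.

How often such an estimate holds was counted on some computed cases of the class; for further cases it may hold less often.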